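`C[C@@H:1]1[O:3][CH:4]=[C:6]1C1CC1`

A methyl group and one hydrogen sit on C1, a cyclopropyl group sits on C6, one hydrogen sits on C4, and O3 has only its two ring bonds, in the reaction `C[C@@H:1]1[O:3][CH:4]=[C:6]1C1CC1>>C/[CH:1]=[C:6](\C1CC1)[CH:4]=[O:3]`. As drawn, from left to right, this step is a four-electron ring opening of a 2H-oxete.

The reactant has one ring of four atoms, running from C1 to O3, on to C4, on to C6 and back to C1. The drawn double bond lies inside that ring, between C4 and C6. C1 is the one saturated ring carbon, and it is drawn as a stereocentre. O3 is an enol ether oxygen, bonded to C1 on one side and to the alkene carbon C4 on the other. C6, the second alkene carbon, carries the cyclopropyl group and closes the ring through its bond to C1.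

Four bonds change, and all four are bonds of this ring. O3-C1 breaks, and with it the ring is lost. O3-C4 rises to a double bond. C6-C1 rises to a double bond. C4-C6 drops to a single bond.

What is new in the product is an open chain with an aldehyde group at its end, made up of C4 and O3, and a carbon-carbon double bond between C1 and C6. C1 now bears the methyl group and its hydrogen as an alkene carbon, and the stereocentre is gone. C6 bears the cyclopropyl group and the aldehyde group. The new double bond is drawn with the methyl group and the cyclopropyl group cis to each other. The three-membered ring of the cyclopropyl group is drawn intact on both sides.

Both barriers count from the reactant at its lowest located minimum, at B3LYP-D3(BJ)/def2-SVP in the gas phase, with geometries and harmonic frequencies of that level; in this class one molecule passes through the saddle point. Added here is the change in zero-point energy, the energy that a molecule's vibrations keep even at absolute zero. In electronic energy 24.0 kcal/mol, with zero-point energy 22.2 kcal/mol: this reaction's correction comes to -1.8 kcal/mol. Four in five of 212 counted reactions of the class show a correction from -2.0 kcal/mol to -1.3 kcal/mol, median -1.8 kcal/mol. A margin of 0.5 kcal/mol around the electronic barrier less 1.8 kcal/mol took in at least four in five of these reactions: keep it for a further reaction. 24.0 kcal/mol less 1.8 kcal/mol leaves 22.2 kcal/mol; computed: 22.2 kcal/mol; the gap, 0.0 kcal/mol, lies inside the margin.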